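Let us start with what sits on the reacting atoms in `C/[N+:4]([CH2-:9])=[CH:6]\c1ccc(F)cc1.FC[C:2]#[CH:8]>>C[N:4]1[CH2:9][CH:8]=[C:2](CF)[C@@H:6]1c1ccc(F)cc1`. C6 carries the fluorophenyl ring and one hydrogen, C9 is a bare methylene end, and both are bonded to N4, which also bears the methyl group. On the other molecule, C8 is the terminal alkyne carbon with its hydrogen, and C2 carries the fluoromethyl group. Partner A is `[CH2-:9]/[N+:4](C)=[CH:6]/c1ccc(F)cc1`, which bears N4, C6 and C9, and partner B is `[CH:8]#[C:2]CF`, which bears C2 and C8. As drawn, from left to right, this step is a 1,3-dipolar cycloaddition of an azomethine ylide to an alkyne.

What has to happen on the board? Two bonds form, C6-C2 and C9-C8. With N4 in the chain, they close a five-membered ring. C6-N4 drops to a single bond, and C2-C8 ends as the double bond of that ring. Before we go on, we fix our vocabulary: by bond order is meant the Wiberg bond order in the IAO basis, by charge the IAO charge, at B3LYP-D3(BJ)/def2-SVP.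

Now we can follow the forecaster, who worked from the structures alone. The forecaster reasoned that a nonstabilized ylide like partner A should react readily. It expected the fluoromethyl group to activate partner B only weakly. A barrier somewhat above that of a strongly activated alkyne should then be the outcome. On the sequence of the bonds, the forecaster argued that C9 should bear the larger coefficient in the occupied frontier orbital. C8 should have its coefficient in the empty orbital enhanced by the fluoromethyl group on C2. The forecaster concluded that C9-C8 should run ahead of C6-C2 and be the shorter bond at the transition state. The forecaster pictured a fairly compact transition state.

What kind of path do we walk? The path runs in one stage. The optimised saddle point has 2.63 Å for C6-C2 and 2.45 Å for C9-C8 at the transition state. For scale, we set beside them a C6-C2 distance of 1.52 Å at the product end of the path and a C9-C8 distance of 1.50 Å. The blind forecast of 2.45 Å for C6-C2 at the transition state proved 0.18 Å too short. The forecast of 2.20 Å for C9-C8 proved 0.25 Å too short.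

Distances are one ruler, and bond orders are another. The saddle point has a bond order of 0.14 for C6-C2 and a bond order of 0.21 for C9-C8. The two drawn multiple bonds stand at a bond order of 1.29 for C6-N4 and a bond order of 2.65 for C2-C8. C6-C2 has covered 12% of the way to its product bond order, and C9-C8 has covered 18% of the way to its product bond order. One number for the balance between the two forming bonds is a synchronicity of 0.82 at the transition state. The blind forecast that C9-C8 would be further along than C6-C2 at the transition state has the numbers leaning its way: they put C9-C8 ahead, though not by enough on every measure for a firm call. Where does this put the saddle point between the two ends? The two forming bonds have made 15% of their change in bond order on average at the transition state, and this is an early transition state.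

Now we can turn to energies. From here on, unless the sentence names something else, read every energy as enthalpy at ωB97M-V/def2-TZVP on geometries from B3LYP-D3(BJ)/def2-SVP in the gas phase and every barrier as measured from the separated molecules. What does it cost to bend each partner into shape? The electronic distortion energy of partner A at B3LYP-D3(BJ)/def2-SVP in the gas phase, 3.6 kcal/mol, and that of partner B, 4.4 kcal/mol, are about the same. The two bent partners then meet with an electronic interaction energy of -14.0 kcal/mol between the two distorted partners at the transition state at B3LYP-D3(BJ)/def2-SVP in the gas phase.

How high is the pass itself? The calculation puts it at a barrier of -3.3 kcal/mol in enthalpy above the separated molecules at ωB97M-V/def2-TZVP//B3LYP-D3(BJ)/def2-SVP in the gas phase. Beside it stands a barrier of 1.5 kcal/mol in enthalpy above the complex of the two partners at ωB97M-V/def2-TZVP//B3LYP-D3(BJ)/def2-SVP in the gas phase. The minus sign means that the saddle point lies below the separated molecules, which first bind to a complex 4.8 kcal/mol below them. The blind forecast of 10.0 kcal/mol for the barrier in enthalpy above the separated molecules at ωB97M-V/def2-TZVP//B3LYP-D3(BJ)/def2-SVP in the gas phase proved 13.3 kcal/mol too high. And where does the step end? The ring closes with a reaction energy that comes to -89.5 kcal/mol in enthalpy between the separate, relaxed molecules of the two sides at ωB97M-V/def2-TZVP//B3LYP-D3(BJ)/def2-SVP in the gas phase.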